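Which bonds have to be made and broken in `c1cc([Se:5]c2ccoc2)co1.C[C:1](=[O:6])[O:2][OH:3]>>c1cc([Se:5](c2ccoc2)=[O:3])co1.C[C:1]([OH:6])=[O:2]`, and what is attached at each reacting atom?

The step drawn here, read from left to right, is an oxidation of a selenide to the selenoxide by a peracid.

Start with the bonds: two form and two break. Se5-O3 forms, and H3-O6 forms. O3-O2 breaks, and O3-H3 breaks.

Now read the left side, beginning with the selenide. Its selenium, Se5, has two bonds, each to a carbon of a furan ring. Each furan ring has five atoms, four carbons and one oxygen. The carbon bonded to Se5 stands one atom away from the ring oxygen, in both rings.

The other molecule on the left is peracetic acid. Its C1 carries a methyl group, a double bond to O6 and a single bond to O2. O2 is bonded to O3, and O3 carries H3, which gives the chain C1, O2, O3, H3.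

On the right side, O3 passes from O2 to Se5. In the selenoxide, Se5 has three neighbours, the two ring carbons and O3, and the bond to O3 is drawn double. O3 has Se5 as its one neighbour.

H3 passes from O3 to O6, and the second product is acetic acid. In it, O6 carries the former H3 and is singly bonded to C1, while O2 has lost its link to O3. O2-C1 rises to a double bond, and C1-O6 drops to a single bond. No atom carries a formal charge in any of the four structures as drawn.

The geometries come from B3LYP-D3(BJ)/def2-SVP and stay the same at both levels; the energies are electronic, in the gas phase; by reaction energy is meant the difference between the separate, relaxed molecules of the two sides. This step's reaction energy is -20.4 kcal/mol at B3LYP-D3(BJ)/def2-SVP and -25.4 kcal/mol at ωB97M-V/def2-TZVP: the reaction energy shifts by -5.0 kcal/mol. Over 36 counted steps of this class, shifts run from -6.0 kcal/mol to -4.1 kcal/mol in eight cases of ten, with a median of -5.4 kcal/mol; this step is among those counted and lies inside that span. As to a further step of the class, its reaction energy at B3LYP-D3(BJ)/def2-SVP less 5.4 kcal/mol stands for the one at ωB97M-V/def2-TZVP, usually to within 1.3 kcal/mol (how far the span above reaches from its median); the margin is on the shift between the two levels alone, not on how accurate either level is. For this step the rule yields -20.4 kcal/mol less 5.4 kcal/mol, that is -25.8 kcal/mol; at ωB97M-V/def2-TZVP the calculation gives -25.4 kcal/mol; 0.4 kcal/mol apart, inside the margin.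

How often such an estimate holds was counted on some computed cases of the class; for further cases it may hold less often.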